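Start at the reactant end of the path, where every bond still stands as drawn, and keep the whole step in view: `CC(=O)Oc1cccc(-[c:8]2[n:6][s:4][c:5](=O)[o:9]2)c1>>CC(=O)Oc1cccc([C:8]#[N+:6][S-:4])c1.O=[C:5]=[O:9]`.

As drawn, from left to right, this step is a loss of carbon dioxide from a 1,3,4-oxathiazol-2-one to a nitrile sulfide.

One molecule goes in, two come out: the nitrile sulfide and carbon dioxide. Get the ring straight, since everything happens there. The heterocycle of the reactant has five ring atoms: two carbons, one nitrogen, one sulfur and one oxygen. Walking round it by the labels: C8 is joined to N6, N6 to S4, S4 to C5, C5 to O9, and O9 back to C8.

Now what the reacting atoms carry. C8 bears the aryl group, a benzene ring attached through one of its carbons. That benzene ring has an acetoxy group meta to C8, joined through the acetoxy oxygen. C5 bears a carbonyl oxygen outside the ring, an atom without a label. N6, S4 and O9 carry nothing beyond their ring neighbours. The reactant is drawn with no formal charges.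

Now the bonds. Two bonds break: C8-O9 and S4-C5. No bond forms as drawn. Cutting those two opens the ring at two places and divides it into two fragments. One fragment is C5 with O9 and the carbonyl oxygen, which leaves as carbon dioxide. The other is the chain C8, N6, S4, with nitrogen and sulfur still bonded to each other.

The remaining two changes are changes of bond order. C8-N6 is drawn as a triple bond in the nitrile sulfide, and C5-O9 as a double bond in carbon dioxide, where the former carbonyl oxygen is double-bonded to C5 as well. In the nitrile sulfide, N6 is drawn with a formal plus charge and S4 with a formal minus charge. S4 ends up terminal, bonded to N6 alone. C8 keeps the aryl group, and the benzene ring and acetoxy group come through the step with their drawn bonds unchanged.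

At B3LYP-D3(BJ)/def2-SVP in the gas phase: electronic energies, counted from the minimum at the reactant end of the path; a bond's progress is the share made of its change in Wiberg bond order between the path's two ends.

The barrier comes to 34.0 kcal/mol, the reaction energy to +8.7 kcal/mol.

At the saddle point C8-O9 measures 2.05 Å (bond order 0.27) and S4-C5 measures 2.20 Å (bond order 0.52).

On the mean the two breaking bonds have come 62% of their way at the saddle point; the 144 steps of its class computed alike show a median of 62%, eight of ten between 61% and 62%: this step lies at the upper edge of that span, within a point of its end.

These steps split at their median reaction energy, +8.4 kcal/mol: the less uphill half has its saddle points at a median of 62%, the other half at 62%: within a point of each other: in this class the two halves do not part; this step is of the more uphill half.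

Beside two other classes computed alike, from the most downhill on, each with its median reaction energy and the median of how far the bonds have come at its saddle points: 3,859 steps of the kind a Diels-Alder reaction: -34.9 kcal/mol, 35%; 111 steps of the kind a Chapman rearrangement: -18.7 kcal/mol, 46%; this step's own class, 144 steps: +8.4 kcal/mol, 62%.

In 100 of every 100 steps of this step's class the bond that stands in C8-O9's place is further along at the saddle point than the one in S4-C5's, in 0 the other way round; in 0 the two are level or no call can be made; in this step C8-O9 is the further along.

In this step's class the bonds have come within one point of the class's median in eight of ten or more of the steps: so much to allow for on a next step of the class. On the same geometries the more reliable ωB97M-V/def2-TZVP gives this step a barrier of 41.6 kcal/mol. ωB97M-V/def2-TZVP also gives this step a reaction energy of +17.5 kcal/mol, though it may overshoot there. At ωB97M-V/def2-TZVP the median reaction energy for this step's class would be about +17 kcal/mol in place of +8.4 kcal/mol.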